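`C[O-:6].CO[C:4](=O)/[CH:7]=[CH:1]/[N:5](C)C`

Let us look at what sits around the reacting atoms. C1 carries the dimethylamino group through N5, and a double bond joins it to C7. C7 is bonded to C4, the carbonyl carbon of the methyl ester. The other partner is methoxide, with its negative charge on O6. As drawn, the reaction is `C[O-:6].CO[C:4](=O)/[CH:7]=[CH:1]/[N:5](C)C>>CO/[C:4]([O-])=[CH:7]\[C@@H:1]([O:6]C)[N:5](C)C`.

As drawn, from left to right, this step is a conjugate addition to an unsaturated carbonyl compound.

We can read the bookkeeping straight off the drawing. O6-C1 forms, C1-C7 and the carbonyl bond at C4 each drop to a single bond, and C7-C4 rises to a double bond. The negative charge of the product stands on the oxygen that was the carbonyl oxygen, and C1 now bears both the methoxy group and the dimethylamino group.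

What would we guess from the structures alone? One would expect the ester group to make the alkene electrophilic and to stabilize the product anion. The forecaster reasoned that the dimethylamino group would work against the addition. It thought that this group would push electron density toward C7 and the carbonyl oxygen. It also expected the group to deactivate the very carbon that methoxide must reach. The forecaster judged that methoxide would be a strong nucleophile. It set that nucleophile and the good acceptor against the deactivated carbon to guess the barrier. For the overall energy, the forecaster reasoned that the charge would merely pass from a localized alkoxide to a delocalized anion. It also expected the product to sacrifice a strong conjugation and to gain little from the two heteroatoms on C1. The forecaster concluded that the reaction would cost energy on balance.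

Now we need the height of the climb. Unless something else is named, barriers are counted from the separated molecules and given in electronic energy, in a conductor-like polarizable continuum model of dimethyl sulfoxide, at ωB97M-V/def2-TZVP//B3LYP-D3(BJ)/ma-def2-SVP (with p functions on hydrogen); the geometries were optimised in that medium too. We begin with the bare electronic energy, where the calculation arrives at a 2.7 kcal/mol barrier at ωB97M-V/def2-TZVP//B3LYP-D3(BJ)/ma-def2-SVP (with p functions on hydrogen) in a conductor-like polarizable continuum model of dimethyl sulfoxide, in electronic energy, above the separated molecules. As for that height, the blind forecast of 14.0 kcal/mol for the barrier in electronic energy above the separated molecules at ωB97M-V/def2-TZVP//B3LYP-D3(BJ)/ma-def2-SVP (with p functions on hydrogen) in a conductor-like polarizable continuum model of dimethyl sulfoxide was 11.3 kcal/mol too high.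

Let us walk through the kinds of energy. Zero-point energy comes next, and with it we have a 4.0 kcal/mol barrier at ωB97M-V/def2-TZVP//B3LYP-D3(BJ)/ma-def2-SVP (with p functions on hydrogen) in a conductor-like polarizable continuum model of dimethyl sulfoxide, in electronic energy with zero-point energy, above the separated molecules. Enthalpy brings us to a 3.4 kcal/mol barrier at ωB97M-V/def2-TZVP//B3LYP-D3(BJ)/ma-def2-SVP (with p functions on hydrogen) in a conductor-like polarizable continuum model of dimethyl sulfoxide, in enthalpy, above the separated molecules. The next quantity of activation is the difference between the saddle point and the starting point of the count, and it is the quantity that enters the rate of the step. The harmonic treatment gives a 14.9 kcal/mol barrier at ωB97M-V/def2-TZVP//B3LYP-D3(BJ)/ma-def2-SVP (with p functions on hydrogen) in a conductor-like polarizable continuum model of dimethyl sulfoxide, in free energy (harmonic, 1 atm), above the separated molecules. Treating the low modes after Grimme, we write down a 15.2 kcal/mol barrier at ωB97M-V/def2-TZVP//B3LYP-D3(BJ)/ma-def2-SVP (with p functions on hydrogen) in a conductor-like polarizable continuum model of dimethyl sulfoxide, in free energy (low modes after Grimme, 1 atm), above the separated molecules. With the standard state changed, the calculation has a 13.3 kcal/mol barrier at ωB97M-V/def2-TZVP//B3LYP-D3(BJ)/ma-def2-SVP (with p functions on hydrogen) in a conductor-like polarizable continuum model of dimethyl sulfoxide, in free energy (low modes after Grimme, 1 M), above the separated molecules. The same change in the harmonic treatment leaves a 13.0 kcal/mol barrier at ωB97M-V/def2-TZVP//B3LYP-D3(BJ)/ma-def2-SVP (with p functions on hydrogen) in a conductor-like polarizable continuum model of dimethyl sulfoxide, in free energy (harmonic, 1 M), above the separated molecules.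

Where do we start the count? The two partners also form a complex at the reactant end of the path, and that minimum is a zero of its own. Counted from that complex, the calculation shows a 5.6 kcal/mol barrier at ωB97M-V/def2-TZVP//B3LYP-D3(BJ)/ma-def2-SVP (with p functions on hydrogen) in a conductor-like polarizable continuum model of dimethyl sulfoxide, in electronic energy, above the complex of the two partners. The same zero, with the low modes after Grimme, carries a 7.8 kcal/mol barrier at ωB97M-V/def2-TZVP//B3LYP-D3(BJ)/ma-def2-SVP (with p functions on hydrogen) in a conductor-like polarizable continuum model of dimethyl sulfoxide, in free energy (low modes after Grimme, 1 atm), above the complex of the two partners.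

Where does the step lead? The path shows a -2.1 kcal/mol reaction energy at ωB97M-V/def2-TZVP//B3LYP-D3(BJ)/ma-def2-SVP (with p functions on hydrogen) in a conductor-like polarizable continuum model of dimethyl sulfoxide, in electronic energy, between the minima at the two ends of the path. It also shows a 6.2 kcal/mol reaction energy at B3LYP-D3(BJ)/ma-def2-SVP (with p functions on hydrogen) in a conductor-like polarizable continuum model of dimethyl sulfoxide, in electronic energy, between the minima at the two ends of the path. The step has a -7.5 kcal/mol reaction energy at ωB97M-V/def2-TZVP//B3LYP-D3(BJ)/ma-def2-SVP (with p functions on hydrogen) in a conductor-like polarizable continuum model of dimethyl sulfoxide, in electronic energy, between the separate, relaxed molecules of the two sides. The blind forecast of 3.0 kcal/mol for the reaction energy in electronic energy between the separate, relaxed molecules of the two sides at ωB97M-V/def2-TZVP//B3LYP-D3(BJ)/ma-def2-SVP (with p functions on hydrogen) in a conductor-like polarizable continuum model of dimethyl sulfoxide was 10.5 kcal/mol too high.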